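`C[C:8](=O)[N:2](N)[C:7](=O)[OH:1]`

An acetyl group, an amino group and a carboxyl group sit on one nitrogen, N2, in the step drawn as `C[C:8](=O)[N:2](N)[C:7](=O)[OH:1]>>C[C:8](=O)[OH:1].N[N:2]=[C:7]=O`. Steps of two public data sets, computed anew, with the same pattern of forming, breaking and order-changing bonds between the same elements make up its class. The reactant is a carbamic acid whose nitrogen carries three substituents and no hydrogen. N2 is bonded to the acetyl carbon C8, to the carboxyl carbon C7 and to the nitrogen of the amino group, and that nitrogen-nitrogen bond stands outside the change. Through C8, N2 is the nitrogen of an amide; through C7, it is the nitrogen of the carbamic acid. C8 bears a methyl group and a carbonyl oxygen besides N2. C7 bears a carbonyl oxygen and the hydroxyl oxygen O1, and O1 carries the hydrogen of that group. O1 and C8 share no bond in the reactant; they stand at the two ends of the chain O1, C7, N2, C8. No atom in the three drawn molecules carries a formal charge. In this one step, N2-C8 breaks, C7-O1 breaks, C8-O1 forms and N2-C7 rises to a double bond. At the saddle point of the calculation, these reacting atoms form a ring of four atoms. One molecule becomes two: acetic acid, `C[C:8](=O)[OH:1]`, in which C8 now bears O1 with its hydrogen, and the isocyanate `N[N:2]=[C:7]=O`, in which N2 still bears the amino group. Gas phase, electronic energies, barriers from the minimum at the reactant end of the path; the geometries come from B3LYP-D3(BJ)/def2-SVP. This step's barrier is 61.3 kcal/mol at M06-2X/def2-TZVP and 59.2 kcal/mol at ωB97M-V/def2-TZVP: it moves by -2.1 kcal/mol. The 143 steps of its class computed alike show -3.2 kcal/mol in the median for that change, eight of ten between -3.8 kcal/mol and -2.0 kcal/mol: this step lies inside that span. What to allow for on a next step of this class computed alike: 1.2 kcal/mol around the barrier at M06-2X/def2-TZVP with the class's median added, as in eight of ten or more of these steps. For this step too the sum came within the allowance: 58.1 kcal/mol, 1.1 kcal/mol from its barrier at ωB97M-V/def2-TZVP; taken as it is, the barrier at M06-2X/def2-TZVP misses that at ωB97M-V/def2-TZVP by 2.1 kcal/mol; this step is one of the 143 steps counted.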